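Which bonds change in `FC(F)(F)[C:9]#[CH:5].C1CO[BH:7]O1>>FC(F)(F)/[CH:9]=[CH:5]/[B:7]1OCCO1`, and what barrier belongs to this step?

Two bonds have to be made, C5-B7 and C9-H7, and one has to be broken, B7-H7. As drawn, from left to right, this step is a hydroboration of an alkyne by a free monomeric borane, boron and hydrogen adding to one side over four centres.

The alkyne is `FC(F)(F)[C:9]#[CH:5]`. Its triple bond joins C5 and C9. C5 is the terminal carbon and carries one hydrogen; C9 carries the trifluoromethyl group, with its three fluorines. The borane is `C1CO[BH:7]O1`, a five-membered ring of B7, two oxygens and two methylene carbons. B7 is bonded to both ring oxygens and carries H7 as its third substituent.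

The product is `FC(F)(F)/[CH:9]=[CH:5]/[B:7]1OCCO1`. Its new bonds are C5-B7 and C9-H7: C5 now bears the boron ring and its own hydrogen, and C9 bears the former H7 and the trifluoromethyl group. B7 bears C5 in the place of H7. The C5-C9 link, drawn triple in the alkyne, is drawn double here, with the trifluoromethyl group and the boron ring on opposite sides of it.

Both barriers count from the separated molecules, at B3LYP-D3(BJ)/def2-SVP, with geometries and harmonic frequencies of that level, as ideal gases at 298.15 K and 1 atm each; in this class two molecules meet at the saddle point. To reach a free energy of activation the electronic barrier is corrected for zero-point energy, for thermal enthalpy and, through minus the temperature times its change, for entropy. In electronic energy the barrier is 33.7 kcal/mol, in free energy 44.7 kcal/mol: this step's correction comes to +11.0 kcal/mol. The entropy term alone comes to +11.6 kcal/mol: at the saddle point two molecules move as one unit, and free motion has turned into vibration. 76 of this class's steps give a median correction of +13.5 kcal/mol; their middle four fifths span +10.9 kcal/mol to +14.5 kcal/mol; the step told here lies inside that range. With only the electronic barrier of a further step in hand: add 13.5 kcal/mol, keep 2.6 kcal/mol as margin; at least four of five counted steps lay inside. The rule's answer for this step is 47.2 kcal/mol, the calculated barrier 44.7 kcal/mol; they part by 2.5 kcal/mol: inside the margin.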